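Which bonds change in the step `C[C:3]([CH3:4])=[CH:9][N-:8][N+:6]#[C:10]c1ccccc1F>>C[C:3](=[CH2:4])/[CH:9]=[N:8]\[N:6]=[CH:10]\c1ccccc1F`, and how far does its reaction energy shift between two levels of theory? C10 is triply bonded to N6 and carries a phenyl ring with a fluorine atom on the ring carbon next to the point of attachment. C4 is a methyl carbon bonded to C3, and C3 also bears a second methyl group and a double bond to C9.

As drawn, from left to right, this step is a [1,6] shift of hydrogen from a methyl group, cis to the dipole on the far carbon of the vinyl group, to the nitrile carbon of an N-vinyl nitrile imine, giving an azine. This shift is one of two rival steps of this nitrile imine, and this calculation does not show it to beat the other, ring closure to a 4H-pyrazole.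

The reactant is a nitrile imine with a formal negative charge on N8 and a formal positive charge on N6, and C9 bears one hydrogen. The product is an azine with no formal charge on N8 or N6. New on the product side is the bond H4-C10, and gone is the bond H4-C4: H4 passes from C4 to C10. C4-C3 rises to a double bond, which makes C4 a methylene end with two hydrogens. C3-C9 drops to a single bond, and C9-N8 rises to a double bond. N6-C10 is drawn triple in the reactant and double in the product. In the product, C10 carries the former H4 and the fluorinated ring.

One set of geometries, optimised at B3LYP-D3(BJ)/def2-SVP, serves both levels; all energies are electronic energies in the gas phase; a reaction energy is the difference between the reactant and the product, each at its lowest located minimum. From M06-2X/def2-TZVP to ωB97M-V/def2-TZVP this step's reaction energy goes from -22.6 kcal/mol to -27.1 kcal/mol: a shift of -4.5 kcal/mol. Among the 99 steps counted for this class, the shift has its median at -3.7 kcal/mol; -5.1 kcal/mol to -2.9 kcal/mol holds eight of ten; this step is among those counted and lies inside that span. For a further step of this class, take 3.7 kcal/mol off its reaction energy at M06-2X/def2-TZVP to estimate the one at ωB97M-V/def2-TZVP; 1.4 kcal/mol is the margin, as far as that span reaches from the median; the margin is on the shift between the two levels alone, not on how accurate either level is. On this step: -22.6 kcal/mol less 3.7 kcal/mol gives -26.3 kcal/mol, against -27.1 kcal/mol at ωB97M-V/def2-TZVP; the difference, 0.8 kcal/mol, is inside the margin; if the 3.7 kcal/mol is left out, the gap comes to 4.5 kcal/mol.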